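`C/[CH:3]=[CH:2]/[CH:1]=[CH:8]/Cl.FC(F)(F)[CH:6]=[O:4]>>C[C@@H:3]1[CH:2]=[CH:1][C@H:8](Cl)[C@@H:6](C(F)(F)F)[O:4]1`

`CO/[CH:8]=[CH:1]/[CH:2]=[CH:3]/C.FC(F)(F)[CH:6]=[O:4]>>CO[C@@H:8]1[CH:1]=[CH:2][C@H:3](C)[O:4][C@H:6]1C(F)(F)F`

Taken from left to right as drawn, the one reaction is a hetero-Diels-Alder reaction of a diene with a heterodienophile and so is the other.

Same in both the chloro member and the methoxy member: the left-hand side pairs a diene chain with the aldehyde that carries a trifluoromethyl group on C6, and C6 is double-bonded to O4. The chain runs C8, C1, C2, C3, with double bonds at C8-C1 and C2-C3 and a methyl group on C3. The right-hand side of each is one molecule, a six-membered ring of C8, C1, C2, C3, O4 and C6. That ring has two bonds the left-hand side lacks: C8-C6 forms and C3-O4 forms. No atoms part company, but three drawn double bonds are gone: C8-C1 drops to a single bond, C2-C3 drops to a single bond, and C6-O4 drops to a single bond. C1-C2 rises to a double bond, the one double bond of the ring. Now the group that changes: the chloro member has a chlorine atom on C8, the methoxy member a methoxy group on C8. On the left-hand side it sits at the chain end, directly on C8, an atom whose bonds change; on the right-hand side it sits on the ring atom C8, now bonded to C1 and C6.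

Both reaction energies are defined alike: the difference between the separate, relaxed molecules of the two sides, with the left-hand side subtracted; what is compared throughout is the electronic reaction energy in the gas phase; which member has the lower, that is the more negative, reaction energy is said only for differences above 1.0 kcal/mol; the same structures, those optimised at B3LYP-D3(BJ)/def2-SVP, are used at both levels.

The chloro member has a reaction energy of -33.8 kcal/mol at B3LYP-D3(BJ)/def2-SVP, the methoxy member one of -29.1 kcal/mol: the chloro member is lower in reaction energy by 4.7 kcal/mol.

For the reaction energy at B3LYP-D3(BJ)/def2-TZVP the calculation returns -25.9 kcal/mol for the chloro member and -21.3 kcal/mol for the methoxy member: a difference of 4.6 kcal/mol, and the chloro member lies lower.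

Subtracting the chloro member's reaction energy from the methoxy member's gives the energy of a formal exchange: the methoxy member's reaction forwards, the chloro member's backwards.

Putting B3LYP-D3(BJ)/def2-TZVP in place of B3LYP-D3(BJ)/def2-SVP shifts the chloro member's reaction energy by +7.9 kcal/mol and the methoxy member's by +7.8 kcal/mol; the difference was +4.7 kcal/mol and becomes +4.6 kcal/mol: a change of 0.1 kcal/mol.

For this class the count runs over 527 pairs, which draw on 530 reactions: the median shift of a reaction energy is 6.7 kcal/mol in size, the median change of a difference 0.4 kcal/mol; eight in ten differences change by 1.0 kcal/mol or less; a lower member is named at B3LYP-D3(BJ)/def2-SVP in 381 pairs; at B3LYP-D3(BJ)/def2-TZVP that member stays lower in 360, gives way in 2, and the call is too close in 19; this pair was itself counted.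

In the case of one more pair from this class, the difference at B3LYP-D3(BJ)/def2-TZVP can be put equal to the one at B3LYP-D3(BJ)/def2-SVP, a rule that is off by 1.0 kcal/mol or less eight times out of ten; the lower member stays the lower in 360 of 381 pairs that can be ranked; for a single reaction energy the median shift is 6.7 kcal/mol, two times the difference's 0.4 kcal/mol or more; what is measured is the change of level, not the error of either level.

This pair's own difference changes by 0.1 kcal/mol between the two settings, within the rule's 1.0 kcal/mol; and the chloro member keeps the lower reaction energy from B3LYP-D3(BJ)/def2-SVP to B3LYP-D3(BJ)/def2-TZVP.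

How often such an estimate holds was counted on some computed cases of the class; for further cases it may hold less often.

On the same geometries the more reliable ωB97M-V/def2-TZVP gives reaction energies of -34.4 kcal/mol for the chloro member and -30.7 kcal/mol for the methoxy member.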